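Look at the reactant with me, `[CH2:2]=[CH:5][CH2:4][O:13][c:1]1[cH:9][cH:6][c:7](-c2c(F)c(F)c(F)c(F)c2F)[cH:11][cH:12]1`. What sits on the reacting atoms? C1 of the benzene ring carries O13, and O13 carries an allyl chain, running C4, C5, C2. C9 and C12 are the ring carbons next to C1. C7, across the ring from C1, bears the pentafluorophenyl group.

Now you compare the product, `[CH2:4]=[CH:5][CH2:2][C@@H:9]1[CH:6]=[C:7](c2c(F)c(F)c(F)c(F)c2F)[CH:11]=[CH:12][C:1]1=[O:13]`. Which bonds have changed? C9-C2 forms and O13-C4 breaks, so the allyl chain has moved from O13 to C9 and is attached through its other end, C2. C1-O13 rises to a double bond, and C4-C5 rises to a double bond while C5-C2 drops to a single bond. Inside the ring, C9-C1 and C9-C6 drop to single bonds, and C6-C7 and C11-C12 rise to double bonds. At the transition state, the calculation finds six of the labelled atoms in a ring with a chair shape, and a bond that changes lies outside it.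

So what can you ask? How high is the barrier? Does its number stay put when the level of theory changes on the same geometries? What does a continuum solvent do to it?

Fix the convention first: barriers are counted from the reactant at its lowest located minimum; unless something else is named they are given in electronic energy, in the gas phase, at ωB97M-V/def2-TZVP//B3LYP-D3(BJ)/def2-SVP. On that convention the calculation gives a 41.0 kcal/mol barrier in electronic energy above the reactant at its lowest located minimum at ωB97M-V/def2-TZVP//B3LYP-D3(BJ)/def2-SVP in the gas phase.

What do the other levels give? The barrier in electronic energy above the reactant at its lowest located minimum in the gas phase, always with the saddle point and the minima on both sides as optimised at B3LYP-D3(BJ)/def2-SVP, comes to 35.1 kcal/mol at B3LYP-D3(BJ)/def2-SVP, 36.4 kcal/mol at B3LYP/6-31G(d), 42.6 kcal/mol at M06-2X/6-31G(d), 42.5 kcal/mol at M06-2X/def2-TZVP and 41.0 kcal/mol at ωB97M-V/def2-TZVP.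

Now take each shift on its own. Set against B3LYP-D3(BJ)/def2-SVP, B3LYP/6-31G(d)//B3LYP-D3(BJ)/def2-SVP raises the barrier, counted from the reactant at its lowest located minimum, by 1.3 kcal/mol, both in electronic energy in the gas phase. Next, set against B3LYP-D3(BJ)/def2-SVP, M06-2X/6-31G(d)//B3LYP-D3(BJ)/def2-SVP raises the barrier, counted from the reactant at its lowest located minimum, by 7.5 kcal/mol, both in electronic energy in the gas phase. Likewise, set against B3LYP-D3(BJ)/def2-SVP, M06-2X/def2-TZVP//B3LYP-D3(BJ)/def2-SVP raises the barrier, counted from the reactant at its lowest located minimum, by 7.3 kcal/mol, both in electronic energy in the gas phase.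

And the solvent? Going from the gas phase to the SMD (solvation model based on density) continuum model of toluene at B3LYP-D3(BJ)/def2-SVP, in electronic energy, moves the barrier, counted from the reactant at its lowest located minimum, by 0.7 kcal/mol, which counts as about the same. Turn to the other solvent, and going from the gas phase to a conductor-like polarizable continuum model of acetonitrile at B3LYP-D3(BJ)/def2-SVP, in electronic energy, lowers the barrier, counted from the reactant at its lowest located minimum, by 1.9 kcal/mol. Finally, going from the gas phase to the SMD (solvation model based on density) continuum model of acetonitrile at B3LYP-D3(BJ)/def2-SVP, in electronic energy, lowers the barrier, counted from the reactant at its lowest located minimum, by 1.4 kcal/mol.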